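`O=[C:4](O)[O:1]N[CH:8]=[CH2:3]>>O=[C:4](O)[CH2:3][CH:8]1N[O:1]1`

Of the bonds that form or break here, does the new bond between the terminal vinyl carbon and the carboxyl carbon come furthest at the transition state?

As drawn, the reactant is a vinyl group on a nitrogen whose oxygen holds a carbonic acid group. The product is a three-membered ring of carbon, nitrogen and oxygen with an acetic acid side chain. C4-C3 forms, C8-O1 forms, C4-O1 breaks.

Bond by bond, the Wiberg order (IAO basis, at B3LYP-D3(BJ)/def2-SVP) at the reactant end of the path, then at the transition state, then at the product end: C4-C3 0.00, 0.54, 0.96; C8-O1 0.02, 0.31, 0.95; C4-O1 1.04, 0.53, 0.01; C8-C3 1.88, 1.30, 0.99.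

C4 is the carboxyl carbon and C3 the methylene end of the vinyl group, while C8 is the vinyl carbon next to nitrogen and O1 the oxygen on that nitrogen. In the calculation, of the bonds that form or break, C4-C3, which forms, has come furthest at the transition state, 56% of its change in bond order, and C8-O1, which forms, least, 32%.

The synchronicity at the transition state is 0.85: it is counted only over the bonds that form or break (C4-C3, C8-O1 and C4-O1), not over those that only change their order, and 1 would mean that all of them have gone through the same share of their change in bond order.

In the mode that belongs to the single imaginary frequency of 704i cm-1 at the transition state, C4-C3 has the largest share of the stretching of the three forming and breaking bonds: 49%.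

In e, and once more in the order reactant end of the path, transition state, product end, the labelled atoms bear these IAO charges, at B3LYP-D3(BJ)/def2-SVP: C4 0.66, 0.58, 0.53; O1 -0.25, -0.35, -0.34; C8 -0.03, 0.16, 0.19; C3 -0.35, -0.36, -0.32.

C8 stands between the nitrogen and the methylene carbon in the reactant and becomes the ring carbon of the product. By the computed charges, the largest shift toward positive charge among the labelled atoms on the way to the transition state is C8's: 0.19 e.

The Wiberg orders of an atom's own changing bonds, summed at the reactant end of the path, then at the transition state, then at the product end: C8 (C8-O1 and C8-C3): 1.90, 1.61, 1.94, with its lowest value at the transition state.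

The carboxyl group passes from oxygen to carbon through a ring of four reacting atoms, and for this passage the calculation finds a barrier in electronic energy above the minimum at the reactant end of the path at ωB97M-V/def2-TZVP//B3LYP-D3(BJ)/def2-SVP in the gas phase that comes to 67.7 kcal/mol.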